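Which bonds change in the step drawn below, and how does the calculation place its two sides?

As drawn, `C[S@+:8]([CH2:7][C:6](C1OCCO1)=[CH2:9])[CH2-:1]>>C[S:8][CH2:1][CH2:9][C:6](C1OCCO1)=[CH2:7]` puts three carbon groups on the positively charged sulfur S8: a methyl group, the methylene carbon C1 with its formal negative charge, and the methylene carbon C7. C7 is joined to C6, and C6 bears the dioxolane ring through the ring carbon between the two oxygens. C6 also holds a double bond to the terminal methylene carbon C9. The step drawn here, read from left to right, is a [2,3]-sigmatropic rearrangement of an allylic sulfonium or ammonium ylide.

The reactant `[CH2:9]=[C:6]([CH2:7][S@+:8]([CH2-:1])C)C1OCCO1` is a sulfonium ylide, neutral overall, with its two formal charges on the neighbouring atoms S8 and C1. The product `[CH2:7]=[C:6]([CH2:9][CH2:1][S:8]C)C1OCCO1` is a neutral thioether with no formal charge on any atom, and its sulfur S8 carries only the methyl group and C1. C9-C1 is the new bond, and the C7-S8 bond is lost. C6-C7 rises to a double bond, and C9-C6 drops to a single bond. C7 is the terminal methylene carbon of the product alkene, while C9 is a chain carbon linking C1 to C6. At the transition state, C1, S8, C7, C6 and C9 form a ring of five atoms.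

Reaction energies are differences between the reactant and the product, each at its lowest located minimum; all energies are electronic energies in the gas phase; the geometries come from B3LYP-D3(BJ)/def2-SVP and stay the same at both levels. This step's reaction energy reads -54.9 kcal/mol at B3LYP-D3(BJ)/def2-SVP and -48.2 kcal/mol at B3LYP-D3(BJ)/def2-TZVP: a shift of +6.7 kcal/mol. Within the class, over 67 counted steps, the shift has a median of +5.5 kcal/mol, eight of ten from +1.5 kcal/mol to +6.6 kcal/mol; this step is among those counted and lies over that span. With a further step of this class in hand, its reaction energy at B3LYP-D3(BJ)/def2-SVP plus 5.5 kcal/mol stands for the one at B3LYP-D3(BJ)/def2-TZVP; 4.0 kcal/mol is the margin, as far as that span reaches from the median; what the margin covers is the shift's spread among the counted steps, not the error of either level; the margin, 4.0 kcal/mol, is more than half of the median's 5.5 kcal/mol: the rule tells which way the reaction energy shifts rather than by how much. Applied to this step, the rule turns -54.9 kcal/mol into -49.4 kcal/mol (plus 5.5 kcal/mol), where B3LYP-D3(BJ)/def2-TZVP gives -48.2 kcal/mol; the two values lie 1.2 kcal/mol apart, inside the margin; if the 5.5 kcal/mol is left out, the gap comes to 6.7 kcal/mol; since the margin is the span's longer side, a step beyond the end nearer the median can still lie inside it.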